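Let us put the step on the board: `C[C:3]#[N+:5][C-:9](C)C.CCN(C)[C:8]#[N:4]>>CCN(C)[C:8]1=[N:4][C:9](C)(C)[N:5]=[C:3]1C`.

Now we look at what sits on each reacting atom. C3 carries one methyl group and is joined to N5 by a triple bond as drawn. N5 carries the formal positive charge and stands between C3 and C9. C9 carries two methyl groups and the formal negative charge. In the other partner, C8 is the cyano carbon, and it carries a nitrogen bearing an ethyl group and a methyl group. N4 is the terminal nitrogen of the cyano group, with nothing on it except its bond to C8.

As drawn, from left to right, this step is a 1,3-dipolar cycloaddition of a nitrile ylide to a cyano group.

Comparing the two sides, we see that two bonds form: C3-C8 and C9-N4. The drawn product holds a five-membered ring. We can walk around that ring from C8 to N4, on to C9, on to N5, on to C3 and back to C8. The methyl group stays on C3, and the two methyl groups stay on C9. The nitrogen with its ethyl and methyl groups stays on C8, outside the ring. C8-N4 and C3-N5 are each drawn as a triple bond on the left and as a double bond on the right. C9 has bonds to N5, N4 and its two methyl groups in the drawn product, and the formal charges of the left-hand partner are gone.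

We fix our terms next. Unless something else is named, an energy here is an electronic energy at B3LYP-D3(BJ)/def2-SVP in the gas phase and a barrier is counted from the complex of the two partners. As for the bonds, by bond order is meant the Wiberg bond order in the IAO basis, by charge the IAO charge.

Now we walk along the path from the reactant end. Where does the transition state lie? The transition state is reached at 36% of the stretch of the path in which the bonds change. How high does that saddle point stand? We get a barrier that comes to 9.3 kcal/mol above the complex of the two partners, in electronic energy at B3LYP-D3(BJ)/def2-SVP in the gas phase. Beside it stands a barrier that comes to 9.5 kcal/mol above the complex of the two partners, in electronic energy at ωB97M-V/def2-TZVP//B3LYP-D3(BJ)/def2-SVP in the gas phase. The path has a single stage.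

By bond order, how far along is the transition state? The two forming bonds have made 19% of their change in bond order at the transition state, on average: by that measure (under 40% early, over 60% late) it is early; where it lies on the way, in per cent of the stretch, is another measure.

Do C3-C8 and C9-N4 change together, or one after the other? Along the path C3-C8 and C9-N4 change together.

Let us go on along the path. Looking at the atom pairs C3-C8 and C9-N4, we find that at 50% of the stretch of the path in which the bonds change, the electronic energy at B3LYP-D3(BJ)/def2-SVP in the gas phase is 7.5 kcal/mol above the complex of the two partners, with C3-C8 at 2.21 Å (bond order 0.38), C9-N4 at 2.23 Å (0.30).

We stay with the same two pairs of atoms, C3 with C8 and C9 with N4, and we find that at 99% of that stretch the energy is -44.9 kcal/mol, with C3-C8 at 1.64 Å (bond order 0.93), C9-N4 at 1.53 Å (0.96).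

The path goes on beyond the point at 99% of that stretch: the energy there is still 15.3 kcal/mol above the minimum at the product end of the path. The calculation gives a reaction energy that comes to -60.2 kcal/mol between the minima at the two ends of the path, in electronic energy at B3LYP-D3(BJ)/def2-SVP in the gas phase.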